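What does this step do to its atoms, bond by bond?

Begin with the groups at the reacting atoms, in the reaction as drawn: `c1ccc([C:4]([CH:5]=[C:7]=[O:10])=[O:3])cc1.[CH:2]#[CH:8]>>c1ccc(-[c:4]2[cH:5][c:7](=[O:10])[cH:8][cH:2][o:3]2)cc1`. The step drawn here, read from left to right, is a [4+2] cycloaddition of an alpha-oxoketene with an alkyne to a 4H-pyran-4-one. On the left stand two molecules. One, `[O:10]=[C:7]=[CH:5][C:4](=[O:3])c1ccccc1`, has a phenyl group on C4, and C4 also carries the carbonyl oxygen O3. C4 is bonded to C5, a carbon with one hydrogen, and C5 is bonded to the ketene carbon C7, which bears O10. The other, `[CH:2]#[CH:8]`, is the alkyne, with one hydrogen on each of C2 and C8. On the right stands one molecule, `[O:10]=[c:7]1[cH:8][cH:2][o:3][c:4](-c2ccccc2)[cH:5]1`, with a six-membered ring of O3, C4, C5, C7, C8 and C2. Two bonds form: O3-C2 joins the carbonyl oxygen to one alkyne carbon, and C7-C8 joins the ketene carbon to the other. O3-C4 drops to a single bond. C5-C7 drops to a single bond, and C4-C5 rises to a double bond. C2-C8, triple in the alkyne, is a double bond in the ring. O10 stands on C7 as the carbonyl oxygen of the product.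

Electronic energies in the gas phase are used throughout; reaction energies are differences between the separate, relaxed molecules of the two sides; both levels are run on one set of geometries, from B3LYP-D3(BJ)/def2-SVP. From B3LYP-D3(BJ)/def2-SVP to B3LYP-D3(BJ)/def2-TZVP this step's reaction energy goes from -64.4 kcal/mol to -57.0 kcal/mol, a shift of +7.4 kcal/mol. Among the 277 steps counted for this class, the median shift is +7.7 kcal/mol and eight of ten fall between +7.0 kcal/mol and +8.8 kcal/mol; among those counted, this step lies inside that span. For a further step in this class, its reaction energy at B3LYP-D3(BJ)/def2-SVP plus 7.7 kcal/mol stands for the one at B3LYP-D3(BJ)/def2-TZVP, give or take 1.1 kcal/mol, that span's farthest reach from its median; what the margin covers is the shift's spread among the counted steps, not the error of either level. On this step: -64.4 kcal/mol plus 7.7 kcal/mol gives -56.7 kcal/mol, where B3LYP-D3(BJ)/def2-TZVP gives -57.0 kcal/mol, a gap of 0.3 kcal/mol, inside the margin.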